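`C[N+:2](=[CH2:7])[C-:5](C#N)[C:1](C)=[O:8]>>C[N:2]1[CH2:7][O:8][C:1](C)=[C:5]1C#N`

`C[N+:2](=[CH2:7])[C-:5](C#N)[CH:1]=[O:8]>>C[N:2]1[CH2:7][O:8][CH:1]=[C:5]1C#N`

As drawn, from left to right, either reaction is a ring closure of an acyl azomethine ylide to a 4-oxazoline.

Common to the methyl member and the hydrogen member is the reactant's core: N2 bears a formal positive charge, carries a methyl group and is doubly bonded to the methylene carbon C7. N2 is also bonded to C5, which bears a formal negative charge, a cyano group and the carbonyl carbon C1, whose oxygen is O8. In both reactions, as drawn, C7-O8 forms and no bond breaks. N2-C7 drops to a single bond, C1-O8 drops to a single bond, and C5-C1 rises to a double bond. Each product is a neutral five-membered ring holding one nitrogen and one oxygen. The members differ at C1: the methyl member has a methyl group there, the hydrogen member a hydrogen. This group sits directly on C1, next to O8, the atom that gains the new bond, and it stays on C1 in the product.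

Both kinds of energy rest on the geometries computed at B3LYP-D3(BJ)/def2-SVP, and the harmonic frequencies are computed there too; the level B3LYP-D3(BJ)/def2-SVP and the gas phase apply to every barrier here; a gap is called only where it is larger than 1.0 kcal/mol; a barrier means, for both members, the height above the reactant at its lowest located minimum; 298.15 K and 1 atm, ideal gas, are the conditions of the free energies.

The methyl member comes to a barrier of 9.6 kcal/mol in electronic energy, the hydrogen member to one of 11.1 kcal/mol: the two lie 1.5 kcal/mol apart, and the methyl member has the lower barrier.

In free energy the calculation gives 10.0 kcal/mol for the methyl member and 11.5 kcal/mol for the hydrogen member; the methyl member's is the lower by 1.5 kcal/mol.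

The barriers move by +0.4 kcal/mol for the methyl member and by +0.4 kcal/mol for the hydrogen member between electronic energy and free energy; the gap, the hydrogen member's barrier less the methyl member's, stays at +1.5 kcal/mol: unchanged to the tenth.

Taking the counted pairs of the class together, 30 pairs of 33 reactions, the sizes of the moves have these medians: 0.4 kcal/mol for a barrier, 0.3 kcal/mol for a gap; for eight of ten gaps the move is 0.4 kcal/mol or less; 16 of the pairs have a gap that is called in electronic energy: in free energy the order is kept in 16 of these, turned round in none and too close to call in none; this pair is one of those counted.

For a further pair of this class, carry the gap over from electronic energy to free energy unchanged and allow 0.4 kcal/mol, which covers eight cases of ten; the barriers themselves move somewhat further: 0.4 kcal/mol in the median against 0.3 kcal/mol, less than twice as far; these numbers leave aside how near the harmonic treatment comes to the truth.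

With 0.0 kcal/mol, the move of this pair's gap lies within the allowance of 0.4 kcal/mol; the order of the two holds, with the methyl member the lower in electronic energy as in free energy.

How often such an estimate holds was counted on some computed cases of the class; for further cases it may hold less often.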